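The reactant `C=[CH:8][O:9][C:4](O)(O)[OH:3]` is a vinyl ether of a carbon that carries oxygen four times over. C4 bears three hydroxyl groups, one of them through O3 with its hydrogen H3, and is joined through O9 to the vinylic carbon C8. C8 in turn carries the hydrogen H8 and is doubly bonded to a terminal methylene group. The labelled reaction is `C=[CH:8][O:9][C:4](O)(O)[OH:3]>>O[C:4](O)=[O:3].C=[C:8]=[O:9].[H][H]`. The products are `[O:3]=[C:4](O)O`, `C=[C:8]=[O:9]` and `[H][H]`. Reading reactant against products, C8-H8 breaks, C4-O9 breaks and O3-H3 breaks, while H3-H8 forms. As drawn, C8-O9 rises to a double bond, and C4-O3 rises to a double bond. The reacting atoms H8, C8, O9, C4, O3 and H3 close a ring of six atoms at the transition state.

From the structures alone, a forecaster expected an expensive elimination. It reasoned that the new bond between the two hydrogens could form only when both old bonds to hydrogen are well stretched, and that a vinylic bond from carbon to hydrogen should be strong and hard to sever. The forecaster thought that the lone pairs of the remaining oxygens on C4 would help the departure of O9 somewhat, yet it still expected a barrier above those of ordinary pericyclic reactions. On the sequence, the forecaster argued that the hydroxyl hydrogen should be the most mobile piece, so that O3-H3 would stretch before C4-O9. It reasoned that the carbonyl character on C4 would develop only once O3 had given up its hydrogen. The forecaster judged that a costly climb toward products not strongly below the reactant should place the transition state late. It concluded that the gap between the hydrogen motions and the heavy-atom cleavage would divide the single-barrier path into two stages.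

Two conventions come before the numbers. For energies, unless something else is named, an energy here is an electronic energy at B3LYP-D3(BJ)/def2-SVP in the gas phase, and a barrier is counted from the minimum at the reactant end of the path. For the electronic descriptors, the bond orders are of Wiberg's kind, in the IAO basis and the charges are IAO charges.

What matters at the top of the path is the state of each of the four bonds of the ring there. In the calculation, 69% into the stretch of the path in which the bonds change, the electronic energy at B3LYP-D3(BJ)/def2-SVP in the gas phase stands at 49.4 kcal/mol above the minimum at the reactant end of the path; H3-H8 is 0.96 Å long (bond order 0.36), C8-H8 is 1.36 Å long (0.46), C4-O9 is 2.30 Å long (0.12), O3-H3 is 1.24 Å long (0.41). This point is the saddle point itself: the transition state comes at 69% of the stretch of the path in which the bonds change. On its position, the blind forecast that the transition state would be late does not hold: judged by how far the bond changes have come, the transition state is central.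

The sequence of the bond changes can be taken from the places at which each bond passes the midpoint of its change. For the heavy-atom bond, C4-O9 is half changed at 37% of the stretch of the path in which the bonds change. For the hydroxyl bond, O3-H3 is half changed at 69% of that stretch. The blind forecast that O3-H3 would change before C4-O9 along the path does not hold: along the path C4-O9 changes before O3-H3. As for the two bonds to hydrogen that are given up, along the path O3-H3 and C8-H8 change together. Regarding the shape of the path, the blind forecast that the path would run in two stages does not hold: the path runs in one stage.

Beyond the saddle point, the quantities to watch are the distance between the two hydrogens and the separation of the three fragments. Close to the product end, 99% into the stretch of the path in which the bonds change, the electronic energy at B3LYP-D3(BJ)/def2-SVP in the gas phase stands at 29.2 kcal/mol above the minimum at the reactant end of the path; H3-H8 is 0.77 Å long (bond order 0.89), C8-H8 is 2.09 Å long (0.03), C4-O9 is 2.39 Å long (0.02), O3-H3 is 1.79 Å long (0.06).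

There remains the height of the climb. The path's own level yields a barrier in electronic energy above the minimum at the reactant end of the path at B3LYP-D3(BJ)/def2-SVP in the gas phase that comes to 49.4 kcal/mol. A single-point evaluation on the same geometries gives a barrier in electronic energy above the minimum at the reactant end of the path at ωB97M-V/def2-TZVP//B3LYP-D3(BJ)/def2-SVP in the gas phase that comes to 56.9 kcal/mol. Set against the path's own value, the blind forecast of 68.0 kcal/mol for the barrier in electronic energy above the minimum at the reactant end of the path at B3LYP-D3(BJ)/def2-SVP in the gas phase came out 18.6 kcal/mol too high.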